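The reactant `C[C@@H:8]1O[C:2](O)=[CH:6][C:1]1=[O:7]` is a five-membered ring made of one oxygen and four carbons. C8 carries a methyl group and is bonded to the ring oxygen on one side and to the carbonyl carbon C1 on the other. C1 bears the carbonyl oxygen O7 and is joined to C6, a carbon with one hydrogen. C6 is doubly bonded to C2, and C2 holds a hydroxyl group and the ring oxygen. With labels on the reacting atoms the step is written `C[C@@H:8]1O[C:2](O)=[CH:6][C:1]1=[O:7]>>C[C@@H:8]1O[C@:2]1(O)[CH:6]=[C:1]=[O:7]`. In the product `C[C@@H:8]1O[C@:2]1(O)[CH:6]=[C:1]=[O:7]`, C8, C2 and the ring oxygen make up a three-membered ring, and C2 keeps its hydroxyl group. The remaining substituent on C2 is a chain running through C6 and C1 to O7. Two bonds to C8 are exchanged in the same step: C8-C1 breaks and C8-C2 forms. In the drawings, C2-C6 drops to a single bond and C1-C6 rises to a double bond, so C1 ends with two double bonds, one to C6 and one to O7. At the saddle point the reacting atoms form a ring of four atoms. How high is the barrier for moving C8 from C1 to C2? How does the product compare in energy with the reactant? How much does each number move when the same stationary points are evaluated at other levels? One convention comes ahead of the energies: unless something else is named, an energy here is an electronic energy at B3LYP-D3(BJ)/def2-SVP in the gas phase, and a barrier is counted from the minimum at the reactant end of the path. For the saddle point and both minima, optimisation yields a 76.5 kcal/mol barrier in electronic energy above the minimum at the reactant end of the path at B3LYP-D3(BJ)/def2-SVP in the gas phase. Between reactant and product the same optimisation leaves a reaction energy in electronic energy between the minima at the two ends of the path at B3LYP-D3(BJ)/def2-SVP in the gas phase that comes to 43.3 kcal/mol. Every other level enters as single points on these optimised structures. The series opens with the level whose name lacks the dispersion term, which has a 76.5 kcal/mol barrier in electronic energy above the minimum at the reactant end of the path at B3LYP/def2-SVP//B3LYP-D3(BJ)/def2-SVP in the gas phase. In comparison, set against B3LYP-D3(BJ)/def2-SVP, B3LYP/def2-SVP//B3LYP-D3(BJ)/def2-SVP moves the barrier, counted from the minimum at the reactant end of the path, by 0.0 kcal/mol, which counts as about the same, both in electronic energy in the gas phase. Its energy change for the step is a reaction energy in electronic energy between the minima at the two ends of the path at B3LYP/def2-SVP//B3LYP-D3(BJ)/def2-SVP in the gas phase that comes to 42.9 kcal/mol. Next comes M06-2X/def2-TZVP, where the single points give a 75.8 kcal/mol barrier in electronic energy above the minimum at the reactant end of the path at M06-2X/def2-TZVP//B3LYP-D3(BJ)/def2-SVP in the gas phase. For this level, set against B3LYP-D3(BJ)/def2-SVP, M06-2X/def2-TZVP//B3LYP-D3(BJ)/def2-SVP moves the barrier, counted from the minimum at the reactant end of the path, by 0.7 kcal/mol, which counts as about the same, both in electronic energy in the gas phase. The two minima are separated here by a reaction energy in electronic energy between the minima at the two ends of the path at M06-2X/def2-TZVP//B3LYP-D3(BJ)/def2-SVP in the gas phase that comes to 38.2 kcal/mol. The series closes with ωB97M-V/def2-TZVP, and the calculation finds a 76.7 kcal/mol barrier in electronic energy above the minimum at the reactant end of the path at ωB97M-V/def2-TZVP//B3LYP-D3(BJ)/def2-SVP in the gas phase. The accompanying value for the whole step is a reaction energy in electronic energy between the minima at the two ends of the path at ωB97M-V/def2-TZVP//B3LYP-D3(BJ)/def2-SVP in the gas phase that comes to 40.0 kcal/mol. As for the barrier, set against B3LYP-D3(BJ)/def2-SVP, ωB97M-V/def2-TZVP//B3LYP-D3(BJ)/def2-SVP moves the barrier, counted from the minimum at the reactant end of the path, by 0.2 kcal/mol, which counts as about the same, both in electronic energy in the gas phase.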